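`Cl[C:3]([CH:5]=[CH2:2])=[CH2:7].CNC(=O)[CH:4]=[CH2:6]`

Six carbons make up the ring of reacting atoms at the saddle point: C2, C5, C3 and C7 from the chlorinated diene `C=CC(=C)Cl`, and C4 and C6 from the acrylamide `C=CC(=O)NC`. With the labels in place the whole step is `Cl[C:3]([CH:5]=[CH2:2])=[CH2:7].CNC(=O)[CH:4]=[CH2:6]>>CNC(=O)[C@H:4]1[CH2:2][CH:5]=[C:3](Cl)[CH2:7][CH2:6]1`. Reading it off the drawings, C2-C4 forms and C7-C6 forms. C5-C3 rises to a double bond. C2-C5 drops to a single bond, C3-C7 drops to a single bond, and C4-C6 drops to a single bond. The chlorine stays on C3 and the amide group stays on C4, and the product `CNC(=O)[C@H]1CC=C(Cl)CC1` is a cyclohexene. In the optimised saddle point the diene is s-cis and the approach is exo.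

The saddle point and the minima on both sides were optimised at B3LYP-D3(BJ)/def2-SVP; every other level named below is a single point on those geometries. As someone who has to decide what a quoted barrier is worth, I ask two things. How high is the climb from the two separate molecules? How far does that figure differ when another level is applied to the same structures?

A word on bookkeeping: unless something else is named, an energy here is an electronic energy at B3LYP-D3(BJ)/def2-SVP in the gas phase, and a barrier is counted from the separated molecules. At the geometry's own level, the calculation finds a 10.2 kcal/mol barrier in electronic energy above the separated molecules at B3LYP-D3(BJ)/def2-SVP in the gas phase. The cyclohexene then lies at a -47.7 kcal/mol reaction energy in electronic energy between the separate, relaxed molecules of the two sides at B3LYP-D3(BJ)/def2-SVP in the gas phase.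

Next comes the related level that carries the other basis set. Here the result is an 18.0 kcal/mol barrier in electronic energy above the separated molecules at B3LYP/6-31G(d)//B3LYP-D3(BJ)/def2-SVP in the gas phase, and going from B3LYP-D3(BJ)/def2-SVP to B3LYP/6-31G(d)//B3LYP-D3(BJ)/def2-SVP, in electronic energy in the gas phase, raises the barrier, counted from the separated molecules, by 7.8 kcal/mol. The product side comes out as a -41.6 kcal/mol reaction energy in electronic energy between the separate, relaxed molecules of the two sides at B3LYP/6-31G(d)//B3LYP-D3(BJ)/def2-SVP in the gas phase.

The remaining level gives a 16.9 kcal/mol barrier in electronic energy above the separated molecules at ωB97X-D/def2-TZVP//B3LYP-D3(BJ)/def2-SVP in the gas phase. Its value for the overall step is a -48.9 kcal/mol reaction energy in electronic energy between the separate, relaxed molecules of the two sides at ωB97X-D/def2-TZVP//B3LYP-D3(BJ)/def2-SVP in the gas phase. As for the difference against the starting figure, going from B3LYP-D3(BJ)/def2-SVP to ωB97X-D/def2-TZVP//B3LYP-D3(BJ)/def2-SVP, in electronic energy in the gas phase, raises the barrier, counted from the separated molecules, by 6.8 kcal/mol.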